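Which bonds have to be made, and which lost, in `C=CC[N+:9](=[CH2:5])[O-:3].C[C:8](C=O)=[CH2:7]>>C=CC[N:9]1[CH2:5][C@:8](C)(C=O)[CH2:7][O:3]1`? The step drawn here, read from left to right, is a 1,3-dipolar cycloaddition of a nitrone to an alkene. Take the new bonds: C5-C8 forms, and O3-C7 forms. And what is lost? C5-N9 drops to a single bond, and C8-C7 drops to a single bond. Now look at the molecules, one by one. On the left you have the nitrone: N9 carries a positive formal charge and O3 a negative one, C5 is a methylene end joined to N9 by the double bond, and N9 also bears an allyl group. Its partner is methacrolein, an aldehyde: C7 is the methylene end of the alkene, and C8 bears a methyl group and the formyl group. What do you find on the right? You find one molecule, an isoxazolidine, with a saturated ring of five atoms. The ring takes three atoms from the nitrone, C5, N9 and O3, and two from the alkene, C7 and C8, with O3 bonded to N9 and to C7. Neither N9 nor O3 carries a formal charge on this side. C8 is a stereocentre here, drawn as one configuration. The geometries come from B3LYP-D3(BJ)/def2-SVP and stay the same at both levels; each reaction energy is taken between the separate, relaxed molecules of the two sides; the energies are electronic, in the gas phase. This step's reaction energy is -25.8 kcal/mol at B3LYP-D3(BJ)/def2-SVP and -18.6 kcal/mol at B3LYP-D3(BJ)/def2-TZVP; that is a shift of +7.2 kcal/mol. Among the 482 steps counted for this class, the same change of level shifts the reaction energy by +7.3 kcal/mol in the median, by +6.2 kcal/mol to +8.4 kcal/mol in eight of ten; this step, one of those counted, lies inside that span. On a further step of the class, add 7.3 kcal/mol to its reaction energy at B3LYP-D3(BJ)/def2-SVP to estimate the one at B3LYP-D3(BJ)/def2-TZVP, with a margin of 1.1 kcal/mol (how far that span reaches from its median); the margin is on the shift between the two levels alone, not on how accurate either level is. On this step: -25.8 kcal/mol plus 7.3 kcal/mol gives -18.5 kcal/mol, where B3LYP-D3(BJ)/def2-TZVP gives -18.6 kcal/mol, a gap of 0.1 kcal/mol, inside the margin. For steps of this kind the more reliable ωB97M-V/def2-TZVP puts the reaction energy about 12 kcal/mol lower than B3LYP-D3(BJ)/def2-TZVP does, which would make it about -31 kcal/mol for this step.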